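Which bonds change in this step, and how far does its barrier differ from one surrounding to another?

Two bonds have to be made in `[CH2:3]=[S+:2][O-:9].C[C:7]#[C:4]C=O>>C[C:7]1=[C:4](C=O)[O:9][S:2][CH2:3]1`: C3-C7 and O9-C4. No drawn bond breaks outright. C3-S2 drops to a single bond, and C7-C4 drops to a double bond. S2-O9 is drawn as a single bond on both sides of the arrow.

Let us read the structures one at a time. In the left-hand partner, `[CH2:3]=[S+:2][O-:9]`, the methylene carbon C3 is doubly bonded to S2. S2 carries the positive formal charge, and O9, singly bonded to S2, carries the negative one. That makes a chain of three atoms, C3, S2 and O9, with a carbon at one end and an oxygen at the other. The other partner, `C[C:7]#[C:4]C=O`, holds a triple bond between C7 and C4. C7 bears a methyl group, and C4 bears an aldehyde group.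

Now bring the two partners together. The ends of the chain attach to the ends of the triple bond: C3 goes to C7, the carbon with the methyl group, and O9 goes to C4, the carbon with the aldehyde group. At the transition state the reacting atoms form a ring of five atoms: C3, S2, O9, C4 and C7. The product `C[C:7]1=[C:4](C=O)[O:9][S:2][CH2:3]1` is drawn as a ring of five atoms with no formal charges, with S2 between O9 and C3 and a double bond between C7 and C4.

So how high is this step?

Each number in a solvent rests on single points at the gas-phase geometries, in electronic energy at B3LYP-D3(BJ)/def2-SVP, and is set against the gas phase; the barrier is counted from the complex of the two partners; up to 0.5 kcal/mol counts as about the same. The calculation finds a barrier of 16.3 kcal/mol in the gas phase. The methyl group on C7 and the aldehyde group on C4 keep their places in the drawn product. The conductor-like model raises the barrier by 0.4 kcal/mol in acetonitrile and raises it by 0.3 kcal/mol in toluene: both count as about the same as in the gas phase. SMD lowers the barrier by 0.1 kcal/mol in acetonitrile and lowers it by 0.3 kcal/mol in toluene: both count as about the same as in the gas phase. Between the conductor-like model and SMD the barrier differs most for toluene: by 0.6 kcal/mol, SMD's being the lower. Charges are IAO charges. The labelled atoms are C3, S2 and O9 of the three-atom chain and C7 and C4 of the triple bond; at them C3-C7 and O9-C4 form, C3-S2 drops to a single bond and C7-C4 drops to a double bond. At the transition state the labelled atoms bear 0.42 e less charge, signs aside, than at the reactant end of the path. Of every 100 steps computed alike whose labelled atoms bear over 0.10 e less charge, signs aside, at the transition state, acetonitrile in the conductor-like model lowers the barrier in 30, leaves it about the same in 35 and raises it in 35: this step is one of the 35 with about the same barrier; in SMD acetonitrile leaves this step's barrier about the same. This step's gas-phase barrier is better taken from ωB97M-V/def2-TZVP, which on the same geometries gives 24.7 kcal/mol.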